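I start with what is drawn. The reactant is `C[CH2:7][CH:3](C)[NH:4][CH2:6]N`. C3 carries a methyl group, the ethyl group that begins at C7, and the nitrogen N4. N4 is a secondary amine nitrogen and links C3 to C6. C6 is a methylene carbon between two nitrogens: N4 on one side, a free amino group on the other. H6 is one of the hydrogens on C6.

Now the bookkeeping. C3-C7 breaks. C6-H6 breaks. C7-H6 forms. The ethyl group leaves with H6 as ethane, `C[CH3:7]`. What stays is `C[CH-:3]/[NH+:4]=[CH:6]\N`, drawn with a negative formal charge on C3 and a positive one on N4. The reacting atoms C7, C3, N4, C6 and H6 close a ring of five atoms at the transition state.

Before any number I note what a forecaster who saw only the structures made of this. The forecaster reasoned that a product with separated charges and no medium around it should be costly. It reasoned that the step would therefore be strongly uphill, so the transition state should be late. The forecaster judged the five-atom array awkward for passing a hydrogen across, and it expected a very high barrier from that and from the charge build-up. On the sequence, the forecaster thought that the two bond losses create the charged centres, so they should run ahead. It expected C6-H6 to change before C7-H6, with the new bond to hydrogen consolidating only at the end. From that unevenness the forecaster inferred a stretched arrangement on the way, and it expected a path in two stages through one transition state.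

Now I walk the path. I fix the conventions once: barriers are counted from the minimum at the reactant end of the path; unless something else is named they are given in electronic energy, in the gas phase, at B3LYP-D3(BJ)/def2-SVP. I also fix what the bond measures mean: the charges are IAO charges and the bond orders are of Wiberg's kind, in the IAO basis.

I look at the start of the stretch. The thing to check is where the ethyl carbon stands relative to C3 and to H6. In the calculation, at 5% of the stretch of the path in which the bonds change the electronic energy at B3LYP-D3(BJ)/def2-SVP in the gas phase is 37.9 kcal/mol above the minimum at the reactant end of the path, with C7-H6 at 2.23 Å (bond order 0.01), C3-C7 at 2.06 Å (0.82), C6-H6 at 1.10 Å (0.93).

Next question: where is the top? The transition state comes at 66% of the stretch of the path in which the bonds change. On the placement of that saddle point: the blind forecast that the transition state would be late does not hold: judged by how far the bond changes have come, the transition state is central.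

How high is it? The path's own summit corresponds to a 74.9 kcal/mol barrier in electronic energy above the minimum at the reactant end of the path at B3LYP-D3(BJ)/def2-SVP in the gas phase. A single-point energy on the same geometry gives an 83.1 kcal/mol barrier in electronic energy above the minimum at the reactant end of the path at ωB97M-V/def2-TZVP//B3LYP-D3(BJ)/def2-SVP in the gas phase. As for the height, the blind forecast of 70.0 kcal/mol for the barrier in electronic energy above the minimum at the reactant end of the path at B3LYP-D3(BJ)/def2-SVP in the gas phase came out 4.9 kcal/mol too low.

Now I step past the summit. I want to see whose hydrogen H6 is there, and what remains between C3 and C7. The computed path shows that at 74% of the stretch of the path in which the bonds change the electronic energy at B3LYP-D3(BJ)/def2-SVP in the gas phase is 69.8 kcal/mol above the minimum at the reactant end of the path, with C7-H6 at 1.25 Å (bond order 0.69), C3-C7 at 2.62 Å (0.16), C6-H6 at 1.54 Å (0.27).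

What of the three bonds at the saddle point itself? One comparison is settled: at the transition state, C6-H6 is less advanced than C3-C7. For the two bonds to H6 I take the midpoints as they come. C6-H6 reaches half of its change at 69% of the stretch of the path in which the bonds change. C7-H6 reaches half of its change at 68% of that stretch. Regarding the sequence of these two, the blind forecast that C6-H6 would change before C7-H6 along the path stays open: the calculation does not settle it.

One question is left: how many stages does the path have? The forecast that the path would run in two stages does not hold: the path runs in one stage.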